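In `COC(=O)[C:1](C)=[N+:7]=[N-:4]` the carbon C1 carries a methyl group and a methyl ester group, and it is bonded to N7, the inner nitrogen of the diazo unit. N7 has the formal positive charge, and the terminal nitrogen N4 has the formal negative charge. In `c1coc([C:2]#[CH:5])n1` the alkyne carbon C2 carries an oxazole ring, bonded through the ring carbon that stands between oxygen and nitrogen, and the other alkyne carbon, C5, carries one hydrogen.

The step as drawn is `COC(=O)[C:1](C)=[N+:7]=[N-:4].c1coc([C:2]#[CH:5])n1>>COC(=O)[C@@:1]1(C)[N:7]=[N:4][C:2](c2ncco2)=[CH:5]1`. As drawn, from left to right, this step is a 1,3-dipolar cycloaddition of a diazo compound to an alkyne.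

Which bonds change? Two bonds form, C1-C5 and N4-C2: the carbon of the diazo unit joins C5, and the terminal nitrogen joins the alkyne carbon with the oxazole ring. C1-N7 drops to a single bond, and the triple bond C5-C2 is drawn double in the product. The drawn product is a ring of five atoms: C1, N7, N4, C2 and C5. C1 keeps its methyl group and its ester group.

Where does the geometry come from? The saddle point and the minima on both sides were optimised at B3LYP-D3(BJ)/def2-SVP, and every other level here is a single point on those geometries. At the saddle point the reacting atoms form a ring of five atoms, with the carbonyl group on C1 s-trans.

Two questions stay open. What does leaving that level do to the barrier, and how high is the barrier at each level? The level is B3LYP-D3(BJ)/def2-SVP in the gas phase, the energies are given in electronic energy and a barrier is counted from the separated molecules, unless something else is named.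

Take the shifts in turn, beginning with the first single-point level. Going from B3LYP-D3(BJ)/def2-SVP to PBE0-D3(BJ)/def2-TZVP//B3LYP-D3(BJ)/def2-SVP, in electronic energy in the gas phase, raises the barrier, counted from the separated molecules, by 1.2 kcal/mol. Next comes the second single-point level. Going from B3LYP-D3(BJ)/def2-SVP to ωB97M-V/def2-TZVP//B3LYP-D3(BJ)/def2-SVP, in electronic energy in the gas phase, raises the barrier, counted from the separated molecules, by 3.2 kcal/mol.

With the shifts settled, how high are the barriers themselves? Level after level on the same structures (the saddle point and the minima on both sides, from B3LYP-D3(BJ)/def2-SVP), the barrier in electronic energy above the separated molecules in the gas phase reads 12.0 kcal/mol at B3LYP-D3(BJ)/def2-SVP, 13.2 kcal/mol at PBE0-D3(BJ)/def2-TZVP and 15.2 kcal/mol at ωB97M-V/def2-TZVP.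

What remains is the energy of the whole step, from the two molecules to the ring. The calculation finds a -48.1 kcal/mol reaction energy between the separate, relaxed molecules of the two sides, in electronic energy at B3LYP-D3(BJ)/def2-SVP in the gas phase. The first single point comes to a -52.5 kcal/mol reaction energy between the separate, relaxed molecules of the two sides, in electronic energy at PBE0-D3(BJ)/def2-TZVP//B3LYP-D3(BJ)/def2-SVP in the gas phase. The second single point comes to a -51.6 kcal/mol reaction energy between the separate, relaxed molecules of the two sides, in electronic energy at ωB97M-V/def2-TZVP//B3LYP-D3(BJ)/def2-SVP in the gas phase.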